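I start with what the forecaster could see. It saw the structures, the bonds that change, the level, the medium and what was asked. It saw no number of the calculation. So I put the step down as it saw it: `c1c(cc(cc1)[C@@H]1[N:9](C(=O)CS1)[CH2:7])Oc1ccc(C(C)(C)C)cc1.[CH2:8]=[CH:3]C#N>>c1(cccc(Oc2ccc(cc2)C(C)(C)C)c1)[C@@H]1[N:9](C(=O)CS1)[CH2:7][CH2:8][CH:3]C#N`. In kind, the step is an addition of a carbon radical to an alkene bearing an acceptor group.

I read the drawing. In the substrate, a diaryl ether joins two benzene rings. One of them bears a tert-butyl group. The other holds the sulfur-containing ring at the carbon next to N9. The unpaired electron stands on C7, and C7 sits on N9. In the acrylonitrile, C8 is the bare end of the alkene and C3 bears the cyano group. Two things change in the drawing: C7-C8 forms and C8-C3 becomes a single bond. In the product, the unpaired electron stands on C3.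

Now the forecaster's reasoning. It expected a clearly exothermic step, since a carbon-carbon sigma bond would replace a pi bond and the new radical would be delocalised. It reasoned that the radical at C7 was primary and open to attack. It thought that the nitrogen lone pair would make C7 nucleophilic, and that polar charge transfer to the alkene should ease the barrier. It argued that the carbonyl would tie up part of that lone pair. The forecaster reasoned that the radical would give up some stabilisation on addition. It expected the acrylonitrile to lie against the substrate before reaction, and it reasoned that losing part of that binding would add to a small intrinsic barrier. The forecaster concluded with one figure for the barrier. It reasoned that an exothermic step should have an early transition state, so C7-C8 should stay long there.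

Energies come in here. Numbers mean gas-phase electronic energy, counted from the two partners' complex. Both geometries and energies stem from a neural network potential named OrbMol v2.

How high does the barrier lie? This addition has a barrier of 6.8 kcal/mol. The blind forecast of 7.5 kcal/mol for the barrier was 0.7 kcal/mol too high. One arrangement and conformer of the partners was followed, and a lower one may exist.

Now the balance of the step. The calculation returns a -22.1 kcal/mol reaction energy, from one end of the path to the other.

On to the bonds, one at a time. I begin with the alkene bond, which has C8-C3 at 1.33 Å at the reactant end of the path, C8-C3 at 1.36 Å at the saddle and C8-C3 at 1.49 Å at the path's end. Next I check the link between the nitrogen and the radical carbon, which has N9-C7 at 1.37 Å at the path's reactant end, N9-C7 at 1.37 Å at the saddle point and N9-C7 at 1.45 Å at the end of the path.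

One bond remains, the new one. The calculation shows a C7-C8 distance of 1.54 Å in the path's last minimum and C7-C8 at 2.27 Å in the transition state. The forecast of 2.30 Å for C7-C8 proved 0.03 Å too long. The potential was fitted to ωB97M-V with def2-TZVPD.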